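A: Start with the ring as drawn, `C[C@@H:6]1[O:1][CH2:7][O:4][CH2:9]1`. It is a saturated ring of five atoms with two oxygens, O1 and O4, joined through the methylene carbon C7. C6 carries the methyl group and is bonded to O1. Its neighbour C9 is bonded to O4 and carries H9.

B: And the products are `CCC=O` and `C=O`. Which bonds have to go?

A: C6-O1 breaks and O4-C7 breaks, which cuts C7 and O1 out of the ring. C9-H9 breaks and C6-H9 forms, so the hydrogen moves to the neighbouring carbon. C9-O4 rises to a double bond, and C7-O1 rises to a double bond as well. The reacting atoms H9, C9, O4, C7, O1 and C6 make a ring of six atoms at the transition state.

B: What would one say from the structures alone?

A: The forecaster reasoned that no atom of the ring could hold charge on its own, so it expected no intermediate and a path in one stage. It expected a high barrier, since two carbon-oxygen single bonds would have to be torn while a hydrogen moves. The forecaster thought the methyl group on C6 would steady partial positive character there, and it reasoned that C6-O1 should stretch before O4-C7. The transition state was expected to be central, since the fragments should be stabilised only towards the end.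

B: Then let us walk the path. Conventions before anything else?

A: Two of them. For the energies, unless something else is named, an energy here is an electronic energy at B3LYP-D3(BJ)/def2-SVP in the gas phase, and a barrier is counted from the minimum at the reactant end of the path. For the bonds, by bond order is meant the Wiberg bond order in the IAO basis, by charge the IAO charge.

B: Take a point on the way up. Look at the two ring bonds to oxygen and at where H9 stands.

A: In the calculation, at 24% of the stretch of the path in which the bonds change the electronic energy at B3LYP-D3(BJ)/def2-SVP in the gas phase is 41.9 kcal/mol above the minimum at the reactant end of the path, with C6-H9 at 2.06 Å (bond order 0.02), C9-H9 at 1.11 Å (0.89), O4-C7 at 1.74 Å (0.74), C6-O1 at 1.87 Å (0.68).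

B: Where does the top lie from there?

A: On the same scale, the transition state comes at 58% of the stretch of the path in which the bonds change. As to its character, the blind forecast that the transition state would be central holds: judged by how far the bond changes have come, the transition state is central.

B: How high is it?

A: The climb ends in a barrier in electronic energy above the minimum at the reactant end of the path at B3LYP-D3(BJ)/def2-SVP in the gas phase that comes to 67.1 kcal/mol. A single point on the same geometry yields a barrier in electronic energy above the minimum at the reactant end of the path at ωB97M-V/def2-TZVP//B3LYP-D3(BJ)/def2-SVP in the gas phase that comes to 71.2 kcal/mol. Against the path's own figure, the blind forecast of 61.0 kcal/mol for the barrier in electronic energy above the minimum at the reactant end of the path at B3LYP-D3(BJ)/def2-SVP in the gas phase was 6.1 kcal/mol too low.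

B: Now a point beyond the top. The thing to look at is H9 between its two carbons, and what remains of the ring bonds.

A: On the product side, at 77% of the stretch of the path in which the bonds change the electronic energy at B3LYP-D3(BJ)/def2-SVP in the gas phase is 49.9 kcal/mol above the minimum at the reactant end of the path, with C6-H9 at 1.22 Å (bond order 0.70), C9-H9 at 1.53 Å (0.18), O4-C7 at 2.07 Å (0.19), C6-O1 at 2.25 Å (0.06).

B: Do the bonds go one after the other, then? Begin with ring bond against hydrogen.

A: The computed sequence is clear there: along the path C6-O1 changes before C6-H9. For the hydrogen's old bond, along the path C9-H9 lags behind C6-O1.

B: Does that split the path into parts?

A: The blind forecast that the path would run in one stage holds: along the path the bonds change in one stage.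

B: That leaves the two ring bonds against each other.

A: Their midpoints can be set side by side: C6-O1 is half changed at 42% of the stretch of the path in which the bonds change, and O4-C7 is half changed at 47% of that stretch. Between these two, the blind forecast that C6-O1 would change before O4-C7 along the path has the numbers leaning its way: they put C6-O1 ahead, though not by enough on every measure for a firm call.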